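Notes on `C=C(C)[C:3](C)([OH:7])[O:9][CH2:5]C>>C=C(C)[C:3](C)=[O:9].C[CH2:5][OH:7]`: C5-O7 has to be made, C5-O9 and O7-C3 have to be broken, and C3-O9 rises to a double bond. The steps of its class are taken from two public data sets and computed anew: those in which the same pattern of bonds between the same elements forms, breaks and changes in order.

The reactant `C=C(C)[C:3](C)([OH:7])[O:9][CH2:5]C` is a hemiketal. Its centre is C3, a carbon with four single bonds: to the hydroxyl oxygen O7, to the ethoxy oxygen O9, to a methyl group and to the isopropenyl group, whose carbon-carbon double bond ends in a terminal methylene. O9 links C3 to C5, the methylene carbon of the ethyl group, and C5 also bears a methyl group and two hydrogens. O7 bears one hydrogen and is bonded to C3 as its only carbon. So both oxygens sit on one carbon, and C5 sits on one of those oxygens.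

Worth keeping straight: the ethyl group is what changes partners here. It leaves O9 and ends up on O7, while O7 leaves C3. The oxygen that stays on C3 is O9, the one that carried the ethyl group, and the oxygen of the alcohol is the former hydroxyl oxygen. O7 keeps its hydrogen, and no bond to hydrogen changes in this step. The methyl and isopropenyl groups on C3 stand unchanged as drawn, and so does the methyl group on C5.

The products are the enone `C=C(C)[C:3](C)=[O:9]`, where C3 now bears the carbonyl oxygen O9, and ethanol `C[CH2:5][OH:7]`, where C5 now bears the hydroxyl oxygen O7. At the saddle point the reacting atoms C3, O7, C5 and O9 form a ring of four atoms.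

Barriers from the minimum at the reactant end of the path, in electronic energy, in the gas phase, on geometries optimised at B3LYP-D3(BJ)/def2-SVP. Between B3LYP/def2-SVP and B3LYP-D3(BJ)/def2-SVP this step's barrier moves by -0.8 kcal/mol: from 75.1 kcal/mol to 74.3 kcal/mol. That move has a median of -0.7 kcal/mol in its class (112 steps computed alike) and runs from -1.5 kcal/mol to -0.1 kcal/mol in eight of ten: this step lies inside that span. For a next step of this class computed alike: add the class's median to the barrier at B3LYP/def2-SVP and allow for 0.8 kcal/mol: in eight of ten or more of these steps the sum lay that near the barrier at B3LYP-D3(BJ)/def2-SVP. For this step too the sum came within the allowance: 74.4 kcal/mol, 0.1 kcal/mol from its barrier at B3LYP-D3(BJ)/def2-SVP; without the median added the miss is 0.8 kcal/mol; this step is itself among the 112 steps counted.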